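Question: how high is the barrier for the ring closure between `C[N-][N+]#CC(F)(F)F` and `CC#CBr`, and what does that number depend on?

Start from the drawn structures. In `C[N-:2][N+:1]#[C:8]C(F)(F)F` the atom N2 carries a formal negative charge and a methyl group, N1 carries the formal positive charge, and C8 bears the trifluoromethyl group. In `C[C:9]#[C:3]Br` the triple bond joins C9, which bears a methyl group, to C3, which bears bromine. The product `C[n:2]1[n:1][c:8](C(F)(F)F)[c:9](C)[c:3]1Br` is a ring of five atoms. To reach it, C8-C9 forms and N2-C3 forms, both in the same step. At the saddle point the reacting atoms form a ring of five atoms.

The forecaster reasoned that the trifluoromethyl group pulls electron density out of the three-atom partner, so that C8 should bond readily to the methyl-bearing alkyne carbon. It reasoned that the methyl group on N2 should help the other new bond. The forecaster thought that neither substituent on the alkyne would hamper the approach. It also reasoned that both partners should need only slight bending, so the climb was expected to be an easy one. For the reaction energy the forecaster argued that two pi bonds would be traded for two sigma bonds and that the new ring would add a further gain, so a strongly negative value was expected.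

Now the convention: barriers are counted from the complex of the two partners; unless something else is named they are given in electronic energy, in the gas phase, at ωB97M-V/def2-TZVP//B3LYP-D3(BJ)/def2-SVP. For this saddle point the calculation finds a 13.2 kcal/mol barrier in electronic energy above the complex of the two partners at ωB97M-V/def2-TZVP//B3LYP-D3(BJ)/def2-SVP in the gas phase. On the height of the climb, the blind forecast of 13.0 kcal/mol for the barrier in electronic energy above the complex of the two partners at ωB97M-V/def2-TZVP//B3LYP-D3(BJ)/def2-SVP in the gas phase came out 0.2 kcal/mol too low, which counts as a hit. The two ends of the path are separated by a -117.1 kcal/mol reaction energy in electronic energy between the minima at the two ends of the path at ωB97M-V/def2-TZVP//B3LYP-D3(BJ)/def2-SVP in the gas phase. The blind forecast of -69.0 kcal/mol for the reaction energy in electronic energy between the minima at the two ends of the path at ωB97M-V/def2-TZVP//B3LYP-D3(BJ)/def2-SVP in the gas phase came out 48.1 kcal/mol too high.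

The same saddle point can be quoted with other numbers. Side by side, with the saddle point and the minima on both sides kept as optimised at B3LYP-D3(BJ)/def2-SVP, the barrier in electronic energy above the complex of the two partners in the gas phase comes to 10.2 kcal/mol at B3LYP-D3(BJ)/def2-SVP, 11.9 kcal/mol at B3LYP/6-31G(d), 10.0 kcal/mol at PBE0-D3(BJ)/def2-SVP, 11.6 kcal/mol at PBE0-D3(BJ)/def2-TZVP and 13.2 kcal/mol at ωB97M-V/def2-TZVP. Against the level of the geometry, in electronic energy in the gas phase, the change from B3LYP-D3(BJ)/def2-SVP to B3LYP/6-31G(d)//B3LYP-D3(BJ)/def2-SVP raises the barrier, counted from the complex of the two partners, by 1.6 kcal/mol. With another functional, in electronic energy in the gas phase, the change from B3LYP-D3(BJ)/def2-SVP to PBE0-D3(BJ)/def2-SVP//B3LYP-D3(BJ)/def2-SVP moves the barrier, counted from the complex of the two partners, by 0.2 kcal/mol, which counts as about the same. With the same functional and the other basis set, in electronic energy in the gas phase, the change from B3LYP-D3(BJ)/def2-SVP to PBE0-D3(BJ)/def2-TZVP//B3LYP-D3(BJ)/def2-SVP raises the barrier, counted from the complex of the two partners, by 1.3 kcal/mol.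

The medium comes next. Going from the gas phase to a conductor-like polarizable continuum model of acetonitrile at B3LYP-D3(BJ)/def2-SVP, in electronic energy, raises the barrier, counted from the complex of the two partners, by 1.4 kcal/mol. Going from the gas phase to the SMD (solvation model based on density) continuum model of acetonitrile at B3LYP-D3(BJ)/def2-SVP, in electronic energy, raises the barrier, counted from the complex of the two partners, by 1.3 kcal/mol. For toluene, going from the gas phase to a conductor-like polarizable continuum model of toluene at B3LYP-D3(BJ)/def2-SVP, in electronic energy, moves the barrier, counted from the complex of the two partners, by 0.8 kcal/mol, which counts as about the same. Finally, going from the gas phase to the SMD (solvation model based on density) continuum model of toluene at B3LYP-D3(BJ)/def2-SVP, in electronic energy, moves the barrier, counted from the complex of the two partners, by 0.7 kcal/mol, which counts as about the same.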